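`CS(=O)(=O)/[CH:8]=[CH:9]/[CH:3]=[CH2:1].N#C/[CH:4]=[CH:7]\C#N`

At the saddle point the reacting atoms C1, C3, C9, C8, C7 and C4 form a ring of six atoms, and the shape is endo. The diene `CS(=O)(=O)/[CH:8]=[CH:9]/[CH:3]=[CH2:1]` carries a methylsulfonyl group on C8 and ends in the methylene carbon C1. The alkene `N#C/[CH:4]=[CH:7]\C#N` bears one cyano group on C4 and one on C7. Two bonds form: C1-C4 is a new bond and C8-C7 is a new bond. Inside the diene, C1-C3 drops to a single bond, C9-C8 drops to a single bond, and C3-C9 rises to a double bond. In the alkene, C4-C7 drops to a single bond. The product `CS(=O)(=O)[C@@H]1C=CC[C@H](C#N)[C@@H]1C#N` is a cyclohexene with the sulfonyl group and the two cyano groups on three neighbouring ring carbons.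

How high does the saddle point lie, and what does the number become when another level is applied to the same structures? A convention is needed here: energies are given in electronic energy at B3LYP-D3(BJ)/def2-SVP in the gas phase, unless something else is named, and a barrier is counted from the separated molecules. The geometries of the saddle point and of the minima on both sides were optimised at B3LYP-D3(BJ)/def2-SVP, and every other level is a single point on them. At the geometry's own level the step has a barrier of 10.7 kcal/mol in electronic energy above the separated molecules at B3LYP-D3(BJ)/def2-SVP in the gas phase. The accompanying value for the whole step is a reaction energy of -46.4 kcal/mol in electronic energy between the separate, relaxed molecules of the two sides at B3LYP-D3(BJ)/def2-SVP in the gas phase.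

What does the same basis set give when the level is changed? The single points yield a barrier of 24.3 kcal/mol in electronic energy above the separated molecules at B3LYP/def2-SVP//B3LYP-D3(BJ)/def2-SVP in the gas phase. As for the shift, set against B3LYP-D3(BJ)/def2-SVP, B3LYP/def2-SVP//B3LYP-D3(BJ)/def2-SVP raises the barrier, counted from the separated molecules, by 13.6 kcal/mol, both in electronic energy in the gas phase. With the other basis set the result is a barrier of 24.9 kcal/mol in electronic energy above the separated molecules at B3LYP/6-31G(d)//B3LYP-D3(BJ)/def2-SVP in the gas phase. Here set against B3LYP-D3(BJ)/def2-SVP, B3LYP/6-31G(d)//B3LYP-D3(BJ)/def2-SVP raises the barrier, counted from the separated molecules, by 14.2 kcal/mol, both in electronic energy in the gas phase.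

Two further levels remain. One of them assigns the step a barrier of 18.0 kcal/mol in electronic energy above the separated molecules at ωB97X-D/6-311+G(d,p)//B3LYP-D3(BJ)/def2-SVP in the gas phase, and set against B3LYP-D3(BJ)/def2-SVP, ωB97X-D/6-311+G(d,p)//B3LYP-D3(BJ)/def2-SVP raises the barrier, counted from the separated molecules, by 7.4 kcal/mol, both in electronic energy in the gas phase. The other leads to a barrier of 18.5 kcal/mol in electronic energy above the separated molecules at ωB97M-V/def2-TZVP//B3LYP-D3(BJ)/def2-SVP in the gas phase. For this level, set against B3LYP-D3(BJ)/def2-SVP, ωB97M-V/def2-TZVP//B3LYP-D3(BJ)/def2-SVP raises the barrier, counted from the separated molecules, by 7.8 kcal/mol, both in electronic energy in the gas phase.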